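`C=C[C:2](C(=O)OC)=[N+:6]=[N-:3].COCC[C:7]#[CH:9]`

On C2 of the diazo partner `C=C[C:2](C(=O)OC)=[N+:6]=[N-:3]` sit a vinyl group and the methyl ester group, and N3 is the open end of the diazo unit. The alkyne `COCC[C:7]#[CH:9]` has a hydrogen on C9 and a side chain on C7. Drawn out for the methoxymethyl member, the reaction is `C=C[C:2](C(=O)OC)=[N+:6]=[N-:3].COCC[C:7]#[CH:9]>>C=C[C@@:2]1(C(=O)OC)[N:6]=[N:3][CH:9]=[C:7]1CCOC`: C2-C7 forms, N3-C9 forms, and a ring of five atoms closes. The methoxycarbonyloxy member keeps the same diazo partner and swaps the alkyne for `COC(=O)OC[C:7]#[CH:9]`. The one change sits in the side chain on C7, an atom that gains a bond. Two saturated carbons stand between C7 and the ether oxygen in the methoxymethyl member. One saturated carbon stands between C7 and the carbonate oxygen in the methoxycarbonyloxy member.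

From the structures alone, the forecaster reasoned that electron density would run from the diazo unit into the alkyne. The forecaster reasoned that a triple bond should then react faster the more electron-poor it was. It expected the carbonate oxygen to pull strongly on the triple bond through the one carbon. It judged that the ether oxygen would sit too far out, and that this chain would act as an ordinary alkyl group. The carbonyl oxygen of the carbonate was thought to offer an extra contact with the diazo nitrogen. The forecaster expected the effect to be inductive. The forecaster concluded that the methoxycarbonyloxy member should have the lower barrier, and it guessed a size for the gap.

Here the level is ωB97M-V/def2-TZVP//B3LYP-D3(BJ)/def2-SVP in the gas phase, energies are told in electronic energy and a barrier is measured from the separated molecules, save where something else is named. Turning to the direction of the effect: the blind forecast that the methoxycarbonyloxy member would have the lower barrier holds: the barrier in electronic energy above the separated molecules at ωB97M-V/def2-TZVP//B3LYP-D3(BJ)/def2-SVP in the gas phase for the methoxymethyl member, 21.2 kcal/mol, is higher than that for the methoxycarbonyloxy member, 17.0 kcal/mol. Set side by side, the barrier in electronic energy above the separated molecules at ωB97M-V/def2-TZVP//B3LYP-D3(BJ)/def2-SVP in the gas phase of the methoxycarbonyloxy member lies 4.2 kcal/mol below that of the methoxymethyl member. The blind forecast of 1.2 kcal/mol for the gap by which the methoxycarbonyloxy member would lie below the other, both barriers taken in electronic energy above the separated molecules at ωB97M-V/def2-TZVP//B3LYP-D3(BJ)/def2-SVP in the gas phase, came out 3.0 kcal/mol too small.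

Now for the transition states themselves. Each has the reacting atoms in a ring of five atoms, and in each the carbonyl group of the ester on C2 is s-trans to the reacting C2-N6 double bond. By bond order is meant the Wiberg bond order in the IAO basis, at B3LYP-D3(BJ)/def2-SVP. The side chain stands on C7. The bond to look at next is C2-C7, and then N3-C9. The two members are about the same in the C2-C7 distance, the N3-C9 distance, the mean share of their change in bond order that the two forming bonds have made and the synchronicity, all at the transition state. At the transition state of the methoxycarbonyloxy member, N3-C9 and C2-C7 are about equally far along. The transition state is early in both members.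

Where the step ends is the next thing a chemist asks about the ring: the reaction energy in electronic energy between the separate, relaxed molecules of the two sides at ωB97M-V/def2-TZVP//B3LYP-D3(BJ)/def2-SVP in the gas phase for the methoxymethyl member, -43.5 kcal/mol, is higher than that for the methoxycarbonyloxy member, -46.6 kcal/mol. Back at the barriers, the barrier in electronic energy above the separated molecules at B3LYP-D3(BJ)/def2-SVP in the gas phase for the methoxycarbonyloxy member, 10.9 kcal/mol, is lower than that for the methoxymethyl member, 14.6 kcal/mol.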